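Notes to self on what "the barrier" means, worked through on one saddle point.

Start from the drawing: `C=C[C:9]#[N+:6][O-:4].CSC1=CC(=O)[CH:2]=[CH:7]C1=O>>C=C[C:9]1=[N:6][O:4][C@@H:7]2C(=O)C(SC)=CC(=O)[C@H:2]12`. In the left molecule a vinyl group sits on C9. C9 is triple-bonded to N6, which carries the formal plus charge, and O4 on N6 carries the formal minus charge. The second molecule is a six-membered ring with two carbonyl groups. C2 and C7 are the two hydrogen-bearing carbons of one ring double bond, and each has a carbonyl carbon as its neighbour. The methylthio group stands on the other ring double bond, on the carbon next to the carbonyl that neighbours C7.

On the right, C9-C2 and O4-C7 are the two new bonds, and the new ring runs through C9, N6, O4, C7 and C2. C2-C7 drops to a single bond. C9-N6 is drawn triple on the left and double on the right.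

The step drawn here, read from left to right, is a 1,3-dipolar cycloaddition of a nitrile oxide to an alkene.

Open questions for this saddle point: how high is it, in which kind of energy, and counted from which starting point?

Convention for these notes: what follows is electronic energy at ωB97M-V/def2-TZVP on geometries from B3LYP-D3(BJ)/def2-SVP in the gas phase, with each barrier counted from the separated molecules, wherever nothing else is named. Beginning with the plain count, the calculation gives a barrier of 8.9 kcal/mol above the separated molecules, in electronic energy at ωB97M-V/def2-TZVP//B3LYP-D3(BJ)/def2-SVP in the gas phase.

Now up the ladder of energies, one kind at a time. What happens once zero-point energy enters? The saddle point then stands at a barrier of 9.8 kcal/mol above the separated molecules, in electronic energy with zero-point energy at ωB97M-V/def2-TZVP//B3LYP-D3(BJ)/def2-SVP in the gas phase. And with enthalpy? The next rung is a barrier of 9.3 kcal/mol above the separated molecules, in enthalpy at ωB97M-V/def2-TZVP//B3LYP-D3(BJ)/def2-SVP in the gas phase. Free energy comes after that, and the same saddle point has a barrier of 22.7 kcal/mol above the separated molecules, in free energy (harmonic, 1 atm) at ωB97M-V/def2-TZVP//B3LYP-D3(BJ)/def2-SVP in the gas phase. What if the low modes get their own treatment? This version comes to a barrier of 23.5 kcal/mol above the separated molecules, in free energy (low modes after Grimme, 1 atm) at ωB97M-V/def2-TZVP//B3LYP-D3(BJ)/def2-SVP in the gas phase.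

The standard state of a free energy for dissolved molecules is the reference concentration at which each species is counted, a fixed amount per volume in place of a fixed gas pressure. On that footing the step has a barrier of 20.8 kcal/mol above the separated molecules, in free energy (harmonic, 1 M) at ωB97M-V/def2-TZVP//B3LYP-D3(BJ)/def2-SVP in the gas phase. The low-mode version is a barrier of 21.6 kcal/mol above the separated molecules, in free energy (low modes after Grimme, 1 M) at ωB97M-V/def2-TZVP//B3LYP-D3(BJ)/def2-SVP in the gas phase.

Next, the zero. Everything so far stood on the separated molecules. The other starting point is the complex that the two partners form, the minimum at the reactant end of the path. From that minimum the calculation has a barrier of 16.3 kcal/mol above the complex of the two partners, in electronic energy at ωB97M-V/def2-TZVP//B3LYP-D3(BJ)/def2-SVP in the gas phase. The same saddle point also carries a barrier of 17.7 kcal/mol above the complex of the two partners, in free energy (low modes after Grimme, 1 M) at ωB97M-V/def2-TZVP//B3LYP-D3(BJ)/def2-SVP in the gas phase.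

Where does the step lead?

The path has a -33.7 kcal/mol reaction energy between the minima at the two ends of the path, in electronic energy at ωB97M-V/def2-TZVP//B3LYP-D3(BJ)/def2-SVP in the gas phase.

The same two ends give a -23.9 kcal/mol reaction energy between the minima at the two ends of the path, in electronic energy at B3LYP-D3(BJ)/def2-SVP in the gas phase.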